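Both cycloadditions start from the same alkyne, `[CH:5]#[C:7]Cc1ccccc1Cl`, whose terminal carbon C5 bears a hydrogen and whose internal carbon C7 bears a benzyl group with chlorine on its ring. The diazo partner is `C[CH:8]=[N+:9]=[N-:1]` in the methyl member and `[CH2:8]=[N+:9]=[N-:1]` in the hydrogen member. The one change sits on C8, the diazo carbon, where a methyl group of the one member stands in place of a hydrogen of the other. The reaction of the methyl member, as drawn, is `C[CH:8]=[N+:9]=[N-:1].Clc1ccccc1C[C:7]#[CH:5]>>C[C@@H:8]1[N:9]=[N:1][CH:5]=[C:7]1Cc1ccccc1Cl`. Two bonds form, C8-C7 and N1-C5. The atoms C8, N9, N1, C5 and C7 make up a ring of five atoms in the product, C5-C7 goes from a triple to a double bond, and C8-N9 drops to a single bond. The varied group therefore sits directly on an atom that gains a bond.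

The forecaster reasoned that the methyl group would donate electron density into the diazo unit, raising its filled frontier orbital and shrinking the gap to the empty orbital of the alkyne. That should lower the barrier somewhat. The methyl group should also come close to the benzylic methylene on C7 at the forming C8-C7 bond. The added group should increase the cost of reorganising the diazo unit too. The forecaster judged that the electronic effect would slightly outweigh these penalties, and that the methyl member would have the marginally lower barrier.

What follows is electronic energy at ωB97M-V/def2-TZVP on geometries from B3LYP-D3(BJ)/def2-SVP in the gas phase, with each barrier counted from the separated molecules, wherever nothing else is named. On the order of the two members, the blind forecast that the methyl member would have the lower barrier holds: the barrier in electronic energy above the separated molecules at ωB97M-V/def2-TZVP//B3LYP-D3(BJ)/def2-SVP in the gas phase for the hydrogen member, 17.5 kcal/mol, is higher than that for the methyl member, 14.3 kcal/mol. The blind forecast of 1.3 kcal/mol for the gap by which the methyl member would lie below the other, both barriers taken in electronic energy above the separated molecules at ωB97M-V/def2-TZVP//B3LYP-D3(BJ)/def2-SVP in the gas phase, came out 1.9 kcal/mol too small, which counts as a hit. Read from one member to the other, the barrier in electronic energy above the separated molecules at ωB97M-V/def2-TZVP//B3LYP-D3(BJ)/def2-SVP in the gas phase of the methyl member lies 3.2 kcal/mol below that of the hydrogen member.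

Next comes the transition state of each member, where the reacting atoms form a ring of five atoms. The bond to ask about is C8-C7, on the atom that carries the varied group, and then N1-C5 at the terminal nitrogen. By bond order is meant the Wiberg bond order in the IAO basis, at B3LYP-D3(BJ)/def2-SVP. For the place of the saddle points on the path, the transition state is early in both members. Turning to C8-C7 and N1-C5, the two members are about the same in the mean share of their change in bond order that the two forming bonds have made, the share of its change in bond order that C8-C7 has made, the share of its change in bond order that N1-C5 has made and the synchronicity, all at the transition state.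

The step ends at `C[C@@H:8]1[N:9]=[N:1][CH:5]=[C:7]1Cc1ccccc1Cl` for the methyl member and at `Clc1ccccc1C[C:7]1=[CH:5][N:1]=[N:9][CH2:8]1` for the hydrogen member, and in both of these C8-C7 and N1-C5 are new ring bonds. For the step as a whole, the reaction energy in electronic energy between the separate, relaxed molecules of the two sides at ωB97M-V/def2-TZVP//B3LYP-D3(BJ)/def2-SVP in the gas phase for the methyl member, -58.7 kcal/mol, is lower than that for the hydrogen member, -56.5 kcal/mol. Last, the same pair of members again: the barrier in electronic energy above the separated molecules at B3LYP-D3(BJ)/def2-SVP in the gas phase for the methyl member, 10.2 kcal/mol, is lower than that for the hydrogen member, 13.4 kcal/mol.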